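The forecaster thought first about the six-membered ring on the left of the drawing. The step as drawn is `COc1cccc([C:3]2=[C:7](Cl)[CH2:4][O:6][C:5](=O)[CH2:9]2)c1>>COc1cccc([C:3]([C:7](Cl)=[CH2:4])=[CH2:9])c1.O=[C:5]=[O:6]`. As drawn, from left to right, this step is a retro-hetero-Diels-Alder loss of carbon dioxide from a 3,6-dihydro-2-pyranone to a diene.

Start with what the drawing shows. Going round the ring, the atoms are C3, C7, C4, O6, C5 and C9, and C9 closes back onto C3. C3 carries the methoxyphenyl group and is double-bonded to C7, which carries the chlorine. C4 is a methylene joined to O6. C9 is a methylene joined to C5, and C5 also carries the carbonyl oxygen. Across the arrow, C4-O6 and C9-C5 break, and C5 and O6 leave as part of carbon dioxide. C3-C7 drops to a single bond. C9-C3 rises to a double bond. C7-C4 rises to a double bond. O6-C5 rises to a double bond in the carbon dioxide.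

The forecaster reasoned that this loss of carbon dioxide should be difficult. It judged that the ester group would be a stable group. The forecaster expected the gain from forming carbon dioxide and a conjugated diene to be felt only in part at the transition state. The aryl group on C3 and the chlorine on C7 should help a little by stabilizing the developing diene. Any partial radical or charge character at C9 and C4 should also be eased by these groups. Entropy should favour the fragmentation and should trim the free-energy barrier somewhat.

The two breaking bonds were not expected to stretch equally. The forecaster argued that the carbon-oxygen bond would be polar. It reasoned that the oxygen could carry negative character into the carbonyl. C4-O6 should then be further along, and C9-C5 should lag. Both bonds should be stretched well beyond their normal lengths, and the forecaster thought neither would be severed at the transition state. It concluded that the transition state would sit in the middle of the path.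

Now for what the calculation says on each of these points, starting with the energy. For everything that follows, the level is ωB97M-V/def2-TZVP//B3LYP-D3(BJ)/def2-SVP in the gas phase and the energies are given in free energy (low modes after Grimme, 1 M), unless something else is named; a barrier is counted from the minimum at the reactant end of the path. The step as a whole comes out with a -6.3 kcal/mol reaction energy in free energy (low modes after Grimme, 1 M) between the minima at the two ends of the path at ωB97M-V/def2-TZVP//B3LYP-D3(BJ)/def2-SVP in the gas phase. To leave the ring, carbon dioxide has to cross a 43.2 kcal/mol barrier in free energy (low modes after Grimme, 1 M) above the minimum at the reactant end of the path at ωB97M-V/def2-TZVP//B3LYP-D3(BJ)/def2-SVP in the gas phase. The blind forecast of 32.0 kcal/mol for the barrier in free energy (low modes after Grimme, 1 M) above the minimum at the reactant end of the path at ωB97M-V/def2-TZVP//B3LYP-D3(BJ)/def2-SVP in the gas phase lies 11.2 kcal/mol under the calculated value.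

Next come the two breaking bonds, the carbon-carbon one to begin with. The ring has a C9-C5 distance of 1.52 Å at the reactant end of the path, and the saddle point has a C9-C5 distance of 1.72 Å at the transition state. The forecast of 2.25 Å for C9-C5 is 0.53 Å longer than the calculated value.

The carbon-oxygen bond is the other one to look at. In the optimised ring it shows a C4-O6 distance of 1.42 Å at the reactant end of the path, set against a C4-O6 distance of 2.23 Å at the transition state. The forecast of 2.10 Å for C4-O6 is 0.13 Å shorter than the calculated value and counts as a hit.

How far has each bond come? By bond order is meant the Wiberg bond order in the IAO basis, by charge the IAO charge, at B3LYP-D3(BJ)/def2-SVP. Along the carbon chain that becomes the diene, the saddle point carries C9-C3 with a bond order of 1.23 at the transition state, C7-C4 with a bond order of 1.52 and C3-C7 with a bond order of 1.31. In the departing fragment the calculation has O6-C5 with a bond order of 1.51. As for the sequence, along the path C4-O6 changes before C9-C5. For the two breaking bonds, C9-C5 stands at 32% of its change in bond order at the transition state, and C4-O6 stands at 72% of its change in bond order. On average the two breaking bonds stand at 52% of their change in bond order. The blind forecast that the transition state would be central holds: this is a central transition state.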